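The forecaster thought of two particles joining on seeing `C1CCN(CCn2c3[c:5]([cH:6][c:2](NS(=O)(c4cc5ccccc5cc4)=O)cc3)sc2=O)CC1.[CH3:4]>>[C:2]1([C@@H:6]([CH3:4])[C:5]2SC(=O)N(CCN3CCCCC3)C2=CC=1)NS(=O)(c1ccc2ccccc2c1)=O`. In kind, the step is an attack of a small carbon radical on a carbon of a six-membered aromatic ring. The substrate has a six-membered ring fused to a five-membered ring that holds the sulfur, the ring nitrogen and a carbonyl carbon. The ring nitrogen bears a two-carbon chain that ends at the nitrogen of a saturated six-membered ring. C6 bears a hydrogen and is bonded to C2 and C5. C2 carries the sulfonamide nitrogen and C5 carries the ring sulfur. In the product C6 carries C4 and its hydrogen, the C6-C4 bond is new, and C5-C6 and C6-C2 are drawn as single bonds.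

The forecaster expected both neighbours of C6 to help. It reasoned that the sulfur on C5 should stabilise the developing spin at that carbon. It mistakenly thought the ring nitrogen would add further delocalisation, but that nitrogen sits meta to C6, and the spin spreads to the ortho and para positions. The forecaster expected polar effects to be small because it judged the methyl radical nearly neutral. The forecaster judged the disruption of the conjugated ring to be the main cost. It expected an electronic barrier like that for methyl addition to a simple arene, or slightly lower. The forecaster reasoned that joining two particles should add a further free-energy cost from lost entropy and from zero-point and thermal terms. It concluded that these two costs should make up the barrier. The forecaster expected a mildly exothermic step, and it reasoned that the transition state should then be early and reactant-like. It concluded that the forming C6-C4 bond should remain long.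

The computed geometries begin with the two ring bonds at C6, which appear as C5-C6 at 1.38 Å at the reactant end and C6-C2 at 1.39 Å at the reactant end of the path. Next come C5-C6 at 1.41 Å in the transition state and C6-C2 at 1.42 Å at the saddle. Beyond these stand C5-C6 at 1.49 Å at the product end and C6-C2 at 1.50 Å at the end of the path. The new bond appears with C6-C4 measuring 1.54 Å at the product end of the path. The forming bond shows C6-C4 at 2.20 Å in the transition structure. The guess of 2.30 Å for C6-C4 lay 0.10 Å too long.

Energies enter here. Numbers mean gas-phase free energy (low modes after Grimme, 1 atm and 298 K), measured from the separated molecules. The source of energies and structures is OrbMol v2 (a neural network potential). The two sides of the step differ by a reaction energy of -4.9 kcal/mol, between the separate, relaxed molecules of the two sides. The step faces a 19.3 kcal/mol barrier. The blind guess of 17.0 kcal/mol for the barrier turned out 2.3 kcal/mol too low. The barrier belongs to a single starting conformer. The potential was fitted to ωB97M-V/def2-TZVPD. The energy of the separated reactants was raised by four tenths of a kcal/mol, to agree with DFT on steps of this kind.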